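`COC(=O)C[N+:1](=[CH2:3])[O-:7].Clc1cccc([C:6]#[CH:9])c1`

Five atoms make up the ring in which the bonds change, and we write them on the board: C3, N1 and O7 of `COC(=O)C[N+:1](=[CH2:3])[O-:7]`, C6 and C9 of `Clc1cccc([C:6]#[CH:9])c1`. Let us read the drawing slowly. C3 is a methylene end, double-bonded to N1, which bears a formal positive charge. O7 is bonded to N1 and has a formal negative charge. N1 also carries a methylene group that leads to the methyl ester. On the other partner a triple bond joins C6 and C9: C6 bears the chlorophenyl ring, and C9 bears a hydrogen.

The two ends of the three-atom unit, C3 and O7, can meet the two ends of the triple bond in two ways. On the substituted carbon at oxygen path, drawn as `COC(=O)C[N+:1](=[CH2:3])[O-:7].Clc1cccc([C:6]#[CH:9])c1>>COC(=O)C[N:1]1[CH2:3][CH:9]=[C:6](c2cccc(Cl)c2)[O:7]1`, C3-C9 forms and O7-C6 forms. On the substituted carbon at carbon path, drawn as `COC(=O)C[N+:1](=[CH2:3])[O-:7].Clc1cccc([C:6]#[CH:9])c1>>COC(=O)C[N:1]1[CH2:3][C:6](c2cccc(Cl)c2)=[CH:9][O:7]1`, C3-C6 forms and O7-C9 forms. Each path makes one carbon-carbon bond and one carbon-oxygen bond. Each product is a ring of five atoms with N1 bonded to O7, C3-N1 drops to a single bond, and a double bond remains between C6 and C9. What differs is where C6 lands: bonded to O7 in one ring, to C3 in the other.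

Some questions now stand on the board. How far have the new bonds come at each saddle point? Do the two new bonds of a path keep pace? How high is each saddle point? And how do the two products compare?

To follow the bonds we need a yardstick: by bond order is meant the Wiberg bond order in the IAO basis, at B3LYP-D3(BJ)/def2-SVP. We take the substituted carbon at oxygen path now. Of its two new bonds, C3-C9 has made 35% of its change in bond order at the transition state of the substituted carbon at oxygen path, and O7-C6 has made 23% of its change in bond order. Then we turn to the substituted carbon at carbon path and ask the same of its pair. C3-C6 has made 30% of its change in bond order at the transition state of the substituted carbon at carbon path, and O7-C9 has made 31% of its change in bond order.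

Now we come to the heights of the two saddle points. Energies are given in electronic energy at ωB97M-V/def2-TZVP//B3LYP-D3(BJ)/def2-SVP in the gas phase and a barrier is counted from the separated molecules, unless something else is named. Setting the two computed saddle points side by side, we find that from the substituted carbon at carbon path to the substituted carbon at oxygen path the barrier in electronic energy above the separated molecules at ωB97M-V/def2-TZVP//B3LYP-D3(BJ)/def2-SVP in the gas phase goes down by 1.4 kcal/mol, from 10.6 kcal/mol to 9.2 kcal/mol. In the calculation, the substituted carbon at oxygen path is favoured over the substituted carbon at carbon path, of the paths computed.

What sets the two transition states apart? We start with their place on the path: the transition state is early in both paths. And how far have the forming bonds come as a pair? The mean share of their change in bond order that the two forming bonds have made at the transition state of the substituted carbon at carbon path, 30%, and that at the transition state of the substituted carbon at oxygen path, 29%, are about the same. Now back to the question of pace. The synchronicity at the transition state of the substituted carbon at carbon path, 0.99, is larger than that at the transition state of the substituted carbon at oxygen path, 0.80. Within the one path we can also look at the pair directly. O7-C9 and C3-C6 are about equally far along at the transition state of the substituted carbon at carbon path.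

Turning to the two rings at the end of the paths, we write down what the calculation finds for them: the reaction energy in electronic energy between the separate, relaxed molecules of the two sides at ωB97M-V/def2-TZVP//B3LYP-D3(BJ)/def2-SVP in the gas phase on the substituted carbon at oxygen path, -56.1 kcal/mol, is lower than that on the substituted carbon at carbon path, -53.9 kcal/mol. On the board we also put the energies from the geometry calculations, where the barrier in electronic energy above the separated molecules at B3LYP-D3(BJ)/def2-SVP in the gas phase on the substituted carbon at carbon path, 4.7 kcal/mol, is higher than that on the substituted carbon at oxygen path, 2.6 kcal/mol.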